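`CC(=O)[C:2]#[N+:6][O-:4].C1CC1[C:1]#[CH:8]`

Student: When these two molecules join to give the five-membered ring, how does the reaction actually run along its path?

Start with the bonds, named by their atom labels. C2-C8 forms, and O4-C1 forms. Those are the two new bonds, and beside them the drawn structures show what gives way: C8-C1, a triple bond in the alkyne, ends as a ring bond of the product, and the triple bond drawn for C2-N6 does so too.

Now the molecules themselves. One partner is `CC(=O)[C:2]#[N+:6][O-:4]`. In it C2 carries an acetyl group on one side and is joined to N6 on the other; N6 bears a formal positive charge and O4, at the end of the chain, a formal negative one. The other partner is `C1CC1[C:1]#[CH:8]`, an alkyne in which C1 carries the cyclopropyl ring and C8 carries only a hydrogen. The product is `CC(=O)[c:2]1[n:6][o:4][c:1](C2CC2)[cH:8]1`. Its new ring holds the atoms C2, N6, O4, C1 and C8, and at the transition state these reacting atoms form a ring of five atoms as well.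

That leaves open questions. How high is the barrier? Where on the path does the transition state lie? Do the two new bonds change in one go, or one and then the other?

To answer them we need two conventions. On the energies, energies are given in electronic energy at B3LYP-D3(BJ)/def2-SVP in the gas phase, unless something else is named, and a barrier is counted from the complex of the two partners. On the bonds, bond orders are Wiberg bond orders in the IAO basis and charges are IAO charges.

Take the height of the climb. The calculation finds a barrier in electronic energy above the complex of the two partners at B3LYP-D3(BJ)/def2-SVP in the gas phase that comes to 10.9 kcal/mol. A second computed value is a barrier in electronic energy above the complex of the two partners at ωB97M-V/def2-TZVP//B3LYP-D3(BJ)/def2-SVP in the gas phase that comes to 14.0 kcal/mol. As for the place of that summit, the transition state lies at 14% of the stretch of the path in which the bonds change.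

Now walk on past the summit and look at both ends of the growing ring, the carbon-carbon contact and the oxygen-carbon contact, each with its length and its bond order. At a point near the middle, 52% into the stretch of the path in which the bonds change, the electronic energy at B3LYP-D3(BJ)/def2-SVP in the gas phase stands at 15.4 kcal/mol below the complex of the two partners; C2-C8 is 1.51 Å long (bond order 0.99), O4-C1 is 2.43 Å long (0.40).

What to look at next is the oxygen end, O4 and C1, and the distance still open between them, along with the energy. At the product end of the stretch, 99% into that stretch the energy stands at -69.9 kcal/mol; C2-C8 is 1.44 Å long (bond order 1.20), O4-C1 is 1.45 Å long (1.04).

You can set the two points side by side yourself, one bond at a time. That leaves your question about the sequence of the two bonds, and the computed path settles it: along the path C2-C8 changes before O4-C1.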